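Start with what the drawing shows: `C[Si](C)(C)[c:8]1[cH:1][cH:7]o[cH:3]1.FC[CH:6]=[O:5]>>C[Si](C)(C)[C:8]1=[CH:1][C@@H:7]2O[C@H:3]1[O:5][C@@H:6]2CF`. The step drawn here, read from left to right, is a hetero-Diels-Alder reaction of a diene with a heterodienophile. On the five-membered ring, C8 carries the trimethylsilyl group, and C3 stands right beside it. C3 and C7 are both bonded to the ring oxygen, and each takes a new bond. On the other partner, C6 is double-bonded to O5 and carries the fluoromethyl group. Two bonds form, C7-C6 and C3-O5. C6-O5 drops to a single bond, as do C7-C1 and C8-C3, while C1-C8 rises to a double bond. At the transition state the reacting atoms form a ring of six atoms, and the shape is endo.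

What has to be known before anyone quotes a barrier for this step? One saddle point can carry several numbers, all correct. So what exactly is being counted, from where, and with which method? Energies are given in electronic energy at ωB97M-V/def2-TZVP//B3LYP-D3(BJ)/def2-SVP in the gas phase and a barrier is counted from the separated molecules, unless something else is named. On that convention the step has a 19.9 kcal/mol barrier in electronic energy above the separated molecules at ωB97M-V/def2-TZVP//B3LYP-D3(BJ)/def2-SVP in the gas phase.

Is that the only honest starting point? Two partners also form a complex, and a sceptic asks what the count looks like from there. The same saddle point also has a 26.0 kcal/mol barrier in electronic energy above the complex of the two partners at ωB97M-V/def2-TZVP//B3LYP-D3(BJ)/def2-SVP in the gas phase. How far apart do the two zeros lie on the level used for the geometries? Counted from the complex of the two partners the barrier in electronic energy at B3LYP-D3(BJ)/def2-SVP in the gas phase is 9.8 kcal/mol higher than counted from the separated molecules. Keep basis-set superposition in mind: with a double-zeta basis, partners that sit close use each other's basis functions, so the complex and the saddle point both come out a few kcal/mol too low relative to the separated molecules.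

Now keep the structures and change the method: what becomes of the number? One set of structures, the saddle point and the minima on both sides as optimised at B3LYP-D3(BJ)/def2-SVP, gives a barrier in electronic energy above the separated molecules in the gas phase of 17.2 kcal/mol at B3LYP-D3(BJ)/def2-SVP, 23.3 kcal/mol at B3LYP/6-31G(d), 21.8 kcal/mol at B3LYP-D3(BJ)/def2-TZVP, 19.6 kcal/mol at M06-2X/6-311+G(d,p) and 19.9 kcal/mol at ωB97M-V/def2-TZVP. How big is each shift? In electronic energy in the gas phase, the change from B3LYP-D3(BJ)/def2-SVP to B3LYP/6-31G(d)//B3LYP-D3(BJ)/def2-SVP raises the barrier, counted from the separated molecules, by 6.1 kcal/mol. Next, in electronic energy in the gas phase, the change from B3LYP-D3(BJ)/def2-SVP to B3LYP-D3(BJ)/def2-TZVP//B3LYP-D3(BJ)/def2-SVP raises the barrier, counted from the separated molecules, by 4.6 kcal/mol. Then, in electronic energy in the gas phase, the change from B3LYP-D3(BJ)/def2-SVP to M06-2X/6-311+G(d,p)//B3LYP-D3(BJ)/def2-SVP raises the barrier, counted from the separated molecules, by 2.4 kcal/mol.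

One question remains on the barrier: does a continuum medium around the molecules move it? Going from the gas phase to a conductor-like polarizable continuum model of acetonitrile at B3LYP-D3(BJ)/def2-SVP, in electronic energy, moves the barrier, counted from the separated molecules, by 1.0 kcal/mol: the two values count as about the same. Next, going from the gas phase to the SMD (solvation model based on density) continuum model of acetonitrile at B3LYP-D3(BJ)/def2-SVP, in electronic energy, moves the barrier, counted from the separated molecules, by 0.7 kcal/mol: the two values count as about the same. For the other solvent, going from the gas phase to a conductor-like polarizable continuum model of toluene at B3LYP-D3(BJ)/def2-SVP, in electronic energy, moves the barrier, counted from the separated molecules, by 0.6 kcal/mol: the two values count as about the same. Then, going from the gas phase to the SMD (solvation model based on density) continuum model of toluene at B3LYP-D3(BJ)/def2-SVP, in electronic energy, moves the barrier, counted from the separated molecules, by 0.4 kcal/mol: the two values count as about the same.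

And where does the step lead? The step has a reaction energy that comes to 11.6 kcal/mol in electronic energy between the minima at the two ends of the path at B3LYP-D3(BJ)/def2-SVP in the gas phase. The path has a reaction energy that comes to 4.8 kcal/mol in electronic energy between the minima at the two ends of the path at ωB97M-V/def2-TZVP//B3LYP-D3(BJ)/def2-SVP in the gas phase.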